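`C[C:2](=O)[NH:9][CH2:4]C`

Let us start with what is on the board. The carbonyl carbon C2 carries a methyl group and a doubly bonded oxygen, and it is joined to N9. N9 has one hydrogen of its own and links C2 to C4. C4 carries a methyl group and two hydrogens, and H4 is one of these.

The reaction as drawn is `C[C:2](=O)[NH:9][CH2:4]C>>[H]/[N:9]=[CH:4]/C.C[CH:2]=O`.

Reading across the arrow, we see that H4 moves from C4 to C2. C2-H4 forms, C4-H4 breaks, N9-C2 breaks and C4-N9 rises to a double bond. One molecule goes in and two come out. At the saddle point, the reacting atoms C2, N9, C4 and H4 form a ring of four atoms.

The saddle point and the minima on both sides are optimised at B3LYP-D3(BJ)/def2-SVP, and every other level here is a single point on those geometries. That leaves us with open questions. How high is this saddle point? How far does the number differ from level to level? How far apart do the two ends of the path lie?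

Before we write any energy on the board, we fix the convention: barriers are counted from the minimum at the reactant end of the path; unless something else is named they are given in electronic energy, in the gas phase, at B3LYP-D3(BJ)/def2-SVP.

We take the shifts now, one functional after another. The first move keeps the basis set. Going from B3LYP-D3(BJ)/def2-SVP to B3LYP/def2-SVP//B3LYP-D3(BJ)/def2-SVP, in electronic energy in the gas phase, moves the barrier, counted from the minimum at the reactant end of the path, by 0.9 kcal/mol, which counts as about the same. The next move changes functional and basis set at once. Going from B3LYP-D3(BJ)/def2-SVP to M06-2X/def2-TZVP//B3LYP-D3(BJ)/def2-SVP, in electronic energy in the gas phase, raises the barrier, counted from the minimum at the reactant end of the path, by 1.3 kcal/mol. One more move stays on that basis set and takes up another functional. Going from B3LYP-D3(BJ)/def2-SVP to ωB97M-V/def2-TZVP//B3LYP-D3(BJ)/def2-SVP, in electronic energy in the gas phase, moves the barrier, counted from the minimum at the reactant end of the path, by 0.5 kcal/mol, which counts as about the same.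

Now for the barriers themselves, in the same order of levels, beginning where the geometries were found. The calculation gives this four-centred step a barrier in electronic energy above the minimum at the reactant end of the path at B3LYP-D3(BJ)/def2-SVP in the gas phase that comes to 87.7 kcal/mol. Next on the board we write a barrier in electronic energy above the minimum at the reactant end of the path at B3LYP/def2-SVP//B3LYP-D3(BJ)/def2-SVP in the gas phase that comes to 88.6 kcal/mol. Below it goes a barrier in electronic energy above the minimum at the reactant end of the path at M06-2X/def2-TZVP//B3LYP-D3(BJ)/def2-SVP in the gas phase that comes to 89.1 kcal/mol. The column closes with a barrier in electronic energy above the minimum at the reactant end of the path at ωB97M-V/def2-TZVP//B3LYP-D3(BJ)/def2-SVP in the gas phase that comes to 88.2 kcal/mol.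

That leaves the two ends of the path, and we keep the same order for them. Our computed step has a reaction energy of 35.4 kcal/mol in electronic energy between the minima at the two ends of the path at B3LYP-D3(BJ)/def2-SVP in the gas phase. Beside it we put a reaction energy of 34.3 kcal/mol in electronic energy between the minima at the two ends of the path at B3LYP/def2-SVP//B3LYP-D3(BJ)/def2-SVP in the gas phase. Then comes a reaction energy of 35.1 kcal/mol in electronic energy between the minima at the two ends of the path at M06-2X/def2-TZVP//B3LYP-D3(BJ)/def2-SVP in the gas phase. The last entry is a reaction energy of 33.9 kcal/mol in electronic energy between the minima at the two ends of the path at ωB97M-V/def2-TZVP//B3LYP-D3(BJ)/def2-SVP in the gas phase.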